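The question: for the step `COc1ccccc1[Si:4](C)(C)[CH2:8][C:2]#[N:5]>>COc1ccccc1[Si:4](C)(C)[N:5]=[C:2]=[CH2:8]`, how high is the barrier, how long are the two changing bonds to silicon at the transition state, and where on the path does that transition state lie? As drawn, from left to right, this step is a 1,3 shift of silicon from carbon to nitrogen in alpha-silyl nitriles.

The forecaster saw the structures, the bonds that change, the level and the medium, and it saw no number of the calculation. The drawing shows Si4 with two methyl groups and an aryl ring that has a methoxy group in the ortho position. Si4 is also joined to C8, the methylene carbon beside the cyano group, whose carbon is C2 and whose nitrogen is N5. In the product Si4 stands on N5, and C8, C2 and N5 form a cumulated chain. Si4-C8 breaks and Si4-N5 forms, while C8-C2 rises to a double bond and C2-N5 drops to a double bond.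

The forecaster pictured a single intramolecular migration through a bridged arrangement of Si4, C8, C2 and N5, with silicon pentacoordinate between the carbon it leaves and the nitrogen it approaches. It reasoned that silicon would tolerate such bridging far better than carbon. The oxygen of the methoxy group should lean toward Si4, and that contact should lower the barrier somewhat. The forecaster argued that the bond to carbon would have to be substantially broken before the bond to nitrogen was substantially formed. The forecaster concluded with one figure for the barrier. The forecaster expected Si4-C8 to be stretched beyond its normal length and Si4-N5 to be partly formed, with a figure for each. The forecaster judged the two bonds to be roughly even in progress, and it concluded that the transition state would be central.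

Now the calculation. Here the level is ωB97M-V/def2-TZVP//B3LYP-D3(BJ)/def2-SVP in the gas phase, energies are told in enthalpy and a barrier is measured from the minimum at the reactant end of the path, save where something else is named. The climb to the saddle point comes out as a barrier of 52.2 kcal/mol in enthalpy above the minimum at the reactant end of the path at ωB97M-V/def2-TZVP//B3LYP-D3(BJ)/def2-SVP in the gas phase. The blind forecast of 33.0 kcal/mol for the barrier in enthalpy above the minimum at the reactant end of the path at ωB97M-V/def2-TZVP//B3LYP-D3(BJ)/def2-SVP in the gas phase was 19.2 kcal/mol too low. The step as a whole comes with a reaction energy of 7.7 kcal/mol in enthalpy between the minima at the two ends of the path at ωB97M-V/def2-TZVP//B3LYP-D3(BJ)/def2-SVP in the gas phase.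

Next, the geometry of the two bonds to silicon. The breaking bond runs from Si4-C8 at 1.93 Å at the reactant end of the path to Si4-C8 at 2.45 Å at the transition state. The forecast of 2.25 Å for Si4-C8 was 0.20 Å too short. For the forming bond, the path offers Si4-N5 at 1.78 Å at the product end of the path and Si4-N5 at 2.36 Å at the transition state. The forecast of 2.05 Å for Si4-N5 was 0.31 Å too short.

What remains is the electronic side of the saddle point and its place on the path. For these questions, the charges are IAO charges and the bond orders are of Wiberg's kind, in the IAO basis, at B3LYP-D3(BJ)/def2-SVP. The saddle point has an Si4-N5 bond order of 0.18 at the transition state and an Si4-C8 bond order of 0.23. Along the chain of carbon and nitrogen, the same structure has a C8-C2 bond order of 1.31 and a C2-N5 bond order of 2.35. The migrating silicon appears as Si4 with a charge of 1.11 e at the reactant end of the path and as Si4 with a charge of 1.25 e at the transition state. At the nitrogen, the pair is N5 with a charge of -0.26 e at the reactant end of the path and N5 with a charge of -0.38 e at the transition state.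

On progress, Si4-C8 has made 74% of its change in bond order, and Si4-N5 has made 21% of its change in bond order. Si4-C8 is further along than Si4-N5 at the transition state. The two bonds are thus less even in progress than the forecaster judged they would be. The path has a single stage, and along the path Si4-C8 changes before Si4-N5. The two forming and breaking bonds have made 47% of their change in bond order on average at the transition state. The blind forecast that the transition state would be central holds: the saddle point is central.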